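Take the step as drawn: `COc1cccc([C@H:6]2[CH:4]=[CH:3][CH2:7][S@:5](=O)[O:2]2)c1>>COc1cccc(/[CH:6]=[CH:4]\[CH:3]=[CH2:7])c1.O=[S:5]=[O:2]`. The forecaster reasoned straight away that the diene left behind would be conjugated with the aryl ring and that this should help the step along.

Read the left side atom by atom. The ring has six members: C6, O2, S5, C7, C3 and C4. C6 carries one hydrogen and the aryl ring with its methoxy group, and it is bonded to O2. O2 is bonded to S5, which also carries a second oxygen by a double bond. S5 is bonded to the methylene carbon C7, and C7 is bonded to C3. C3 and C4 share the one double bond of the ring, and C4 closes the ring back to C6. Two bonds break, C7-S5 and C6-O2. On the right side C4-C6 rises to a double bond, and so does C7-C3, while C3-C4 drops to a single bond. The sulfur and its two oxygens leave as one small molecule, and there O2-S5 rises to a double bond.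

The step drawn here, read from left to right, is a retro-hetero-Diels-Alder loss of sulfur dioxide from a sultine to a diene.

The forecaster judged that losing the carbon-oxygen and carbon-sulfur bonding would cost energy. It reasoned that the barrier should come from the balance of that cost against the help from the diene. The forecaster reasoned that C6 would take on positive character most easily, and that C6-O2 should stretch the more in relative terms. The forecaster thought that C7-S5 would start out long and break with less help, and that it should end up elongated but less advanced in proportion. The forecaster assumed a reaction close to thermoneutral, and it expected a central transition state for that reason.

Now the optimised structures, beginning at the sulfur end of the ring. The calculation starts from a C7-S5 distance of 1.85 Å at the reactant end of the path. Next comes a C7-S5 distance of 2.22 Å at the transition state, and the forecast of 2.45 Å for C7-S5 was 0.23 Å too long.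

The oxygen end is the other bond to look at. Here the structures hold a C6-O2 distance of 1.44 Å at the reactant end of the path, and then a C6-O2 distance of 2.02 Å at the transition state. The forecast of 2.10 Å for C6-O2 was 0.08 Å too long, which counts as a hit.

Lengths are one measure, and bond orders are another. By bond order is meant the Wiberg bond order in the IAO basis, by charge the IAO charge, at B3LYP-D3(BJ)/def2-SVP. The two breaking bonds appear as C7-S5 with a bond order of 0.44 at the transition state and C6-O2 with a bond order of 0.35. Along the chain of four carbons the computed structure has C7-C3 with a bond order of 1.33, C4-C6 with a bond order of 1.35 and C3-C4 with a bond order of 1.50. On the sulfur side stands O2-S5 with a bond order of 1.09.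

How far have the breaking bonds come? C7-S5 stands at 50% of its change in bond order, and C6-O2 stands at 62% of its change in bond order. The two breaking bonds have made 56% of their change in bond order on average, with a synchronicity of 0.89 at the transition state. The blind forecast that the transition state would be central holds: the saddle point is central. The path runs in one stage.

One pair of charges is worth a look, on the oxygen that goes off with sulfur. The path starts from O2 with a charge of -0.57 e at the reactant end of the path and reaches O2 with a charge of -0.72 e at the transition state. The sulfur itself appears as S5 with a charge of 1.25 e at the reactant end of the path and S5 with a charge of 1.28 e at the transition state.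

That leaves the question a chemist planning this step asks: what does it cost? Barriers are counted from the minimum at the reactant end of the path; unless something else is named they are given in electronic energy, in the gas phase, at ωB97M-V/def2-TZVP//B3LYP-D3(BJ)/def2-SVP. The transition state computed for this step is the endo one. The climb comes out as a 25.4 kcal/mol barrier in electronic energy above the minimum at the reactant end of the path at ωB97M-V/def2-TZVP//B3LYP-D3(BJ)/def2-SVP in the gas phase. The blind forecast of 22.0 kcal/mol for the barrier in electronic energy above the minimum at the reactant end of the path at ωB97M-V/def2-TZVP//B3LYP-D3(BJ)/def2-SVP in the gas phase was 3.4 kcal/mol too low.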